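`COC(OC)[C:8](=[O:1])[C:9]1=[C:7]([CH3:3])CCC1>>COC(OC)/[C:8]([OH:1])=[C:9]1\CCC[C:7]1=[CH2:3]`

`CC(C)[C:8]([C:9]1=[C:7]([CH3:3])CCC1)=[O:1]>>CC(C)/[C:8](=[C:9]1\CCC[C:7]1=[CH2:3])[OH:1]`

Read from left to right, both reactions drawn here are of one class: each is a [1,5] sigmatropic shift of hydrogen from a methyl group, cis to the carbonyl group, to the oxygen of an enone or enal, giving a dienol.

The dimethoxymethyl member and the isopropyl member differ in one group, the one on C8: in the dimethoxymethyl member this is a carbon bearing two methoxy groups and one hydrogen, in the isopropyl member a carbon bearing two methyl groups and one hydrogen. Each reactant is an enone. C8 is the carbonyl carbon, double-bonded to O1 and joined to C9 of a five-membered ring. C9 is double-bonded to the ring atom C7, and C7 carries the methyl carbon C3, which holds H3. In both reactions the H3-O1 bond forms and the H3-C3 bond breaks. Along the chain of heavy atoms, C3-C7 rises to a double bond, C7-C9 drops to a single bond, C9-C8 rises to a double bond and C8-O1 drops to a single bond. The varied group stands directly on C8, an atom that neither gains nor loses a neighbour but has two of its bonds change order. C8 is next to O1, the atom that receives H3. Each product is a dienol: O1 is a hydroxyl oxygen on C8, C8 is double-bonded to C9 outside the ring, and C3 is a methylene end on C7.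

Gaps of 1.0 kcal/mol or less are left uncalled; a barrier means, for both members, the height above the reactant at its lowest located minimum; no structure is optimised anew for either level: the geometries are those of B3LYP-D3(BJ)/def2-SVP; the numbers compared are electronic energies in the gas phase.

For the dimethoxymethyl member the barrier at B3LYP-D3(BJ)/def2-SVP is 30.2 kcal/mol, for the isopropyl member it is 29.2 kcal/mol; at 1.0 kcal/mol apart the two are too close to call.

The dimethoxymethyl member comes to a barrier of 31.6 kcal/mol at B3LYP-D3(BJ)/def2-TZVP, the isopropyl member to one of 30.5 kcal/mol, a gap of 1.1 kcal/mol with the isopropyl member as the lower.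

Going from B3LYP-D3(BJ)/def2-SVP to B3LYP-D3(BJ)/def2-TZVP, the barrier of the dimethoxymethyl member moves by +1.4 kcal/mol, that of the isopropyl member by +1.3 kcal/mol; the gap, the isopropyl member's barrier less the dimethoxymethyl member's, goes from -1.0 kcal/mol to -1.1 kcal/mol: a move of 0.1 kcal/mol.

Taking the counted pairs of the class together, 93 pairs of 86 reactions, barriers move by 1.1 kcal/mol in the median, gaps by 0.2 kcal/mol, each taken without its sign; in eight of ten pairs the gap moves by 0.5 kcal/mol at most; among the 36 pairs with a called gap at B3LYP-D3(BJ)/def2-SVP the order is the same at B3LYP-D3(BJ)/def2-TZVP for 32, the other way round for none and too close to call for 4; the count takes in this pair too.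

Where a further pair of the class comes in, the gap at B3LYP-D3(BJ)/def2-SVP stands for the gap at B3LYP-D3(BJ)/def2-TZVP, give or take 0.5 kcal/mol in eight cases of ten; a barrier by itself moves by 1.1 kcal/mol in the median, at least twice as far as a gap (0.2 kcal/mol); these numbers are on the change of level alone, not on how true either level is.

The gap of this pair moves by 0.1 kcal/mol, which lies within the 0.5 kcal/mol that covers eight cases of ten; too close to call at B3LYP-D3(BJ)/def2-SVP, the pair's order is called at B3LYP-D3(BJ)/def2-TZVP: the isopropyl member has the lower barrier.

How often such an estimate holds was counted on some computed cases of the class; for further cases it may hold less often.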